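In `c1c[c:3]2c(cc1C1CCCC1)[c:10]([C:8](=[O:5])[O-:6])[n:9][o:7]2>>[O:5]=[C:8]=[O:6].c1c[c:3]([O-:7])c([C:10]#[N:9])cc1C1CCCC1`, two bonds have to break and none has to form: C8-C10 and N9-O7. As drawn, from left to right, this step is a Kemp decarboxylation, in which a 1,2-benzisoxazole-3-carboxylate loses carbon dioxide as the N-O bond breaks, drawn as one step. The drawn anion has a five-membered ring fused to a six-membered ring, with a cyclopentyl group on the six-membered ring. N9-O7 is a ring bond. C8 stands on C10, outside that ring, and carries O5 and O6. The formal negative charge sits on O6 in the reactant and on O7 in the ring-opened product. C10-N9 ends as a triple bond there, and O5 and O6 end doubly bonded to C8. The cyclopentyl group sits on none of the reacting atoms, so I set it aside.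

Two breaks, then, and I have to track both. Does one finish before the other starts? Which goes first? Where does the charge go on the way?

I begin with the geometry. The reactant end has a C8-C10 distance of 1.53 Å at the reactant end of the path and an N9-O7 distance of 1.40 Å. The saddle point has 1.81 Å for C8-C10 and 2.14 Å for N9-O7 at the transition state.

Distances alone leave the progress of each bond open, so I turn to bond orders. Bond orders are Wiberg bond orders in the IAO basis and charges are IAO charges, at B3LYP-D3(BJ)/ma-def2-SVP (with p functions on hydrogen). How far has each breaking bond come? C8-C10 has covered 46% of the way to its product bond order at the transition state, and N9-O7 has covered 68% of the way to its product bond order. I commit to the sequence next: along the path N9-O7 changes before C8-C10. Is there an intermediate stop on the path? Along the path the bonds change in one stage, with a synchronicity of 0.81 at the transition state. Where between the two ends does the saddle point lie? This is a central transition state.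

What about the atoms that gain bond order? The optimised structure has C10-N9 with a bond order of 2.15 at the transition state. The departing unit has O6-C8 with a bond order of 1.66 and O5-C8 with a bond order of 1.66.

Now the charge on the ring oxygen. I set a charge of -0.21 e on O7 at the reactant end of the path beside a charge of -0.53 e on O7 at the transition state.

That leaves the energy. Unless something else is named, an energy here is an electronic energy at M06-2X/def2-TZVP on geometries from B3LYP-D3(BJ)/ma-def2-SVP (with p functions on hydrogen) in a conductor-like polarizable continuum model of acetonitrile and a barrier is counted from the reactant at its lowest located minimum; the geometries were optimised in that medium too. How high is the climb? The calculation gives a 30.3 kcal/mol barrier at M06-2X/def2-TZVP//B3LYP-D3(BJ)/ma-def2-SVP (with p functions on hydrogen) in a conductor-like polarizable continuum model of acetonitrile, in electronic energy, above the reactant at its lowest located minimum. Where does the step end? It closes with a -23.3 kcal/mol reaction energy at M06-2X/def2-TZVP//B3LYP-D3(BJ)/ma-def2-SVP (with p functions on hydrogen) in a conductor-like polarizable continuum model of acetonitrile, in electronic energy, between the separate, relaxed molecules of the two sides.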